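`N[NH:1][CH2:9][NH:7][CH2:5]O`

Look at the ring of four atoms in which everything changes: N1, C9, N7 and C5. In the reactant `N[NH:1][CH2:9][NH:7][CH2:5]O` they stand in a chain, N1 bonded to C9, C9 to N7, N7 to C5. In the products `N[NH:1][CH2:5]O` and `[NH:7]=[CH2:9]` the carbon C5 is bonded to N1. Read off the changes. C5-N1 forms. C5-N7 breaks, and C9-N1 breaks. C9-N7 rises to a double bond.

Now the one change. In `N[NH:1][CH2:9][NH:7][CH2:5]O` the carbon C5 bears a hydroxy group; in `[CH3:5][NH:7][CH2:9][NH:1]N` a hydrogen stands in its place, and C5 is a plain methyl carbon. Where does the varied group sit? Directly on C5, the atom that gives up one nitrogen and takes on another. What does that do to the barrier? How far has each bond at C5 changed at the saddle point, and what about the bond that does not touch C5?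

You need a convention for the energies: the level is B3LYP-D3/TZVP in the gas phase and the energies are given in electronic energy, unless something else is named; a barrier is counted from the reactant as the data set optimised it on its own. The energies are the RGD1 data set's own, at B3LYP-D3/TZVP; the set assigned each saddle point to its reaction with a trained classifier and reports no path followed from any of them at a DFT level; bond orders and charges are ours, at B3LYP-D3(BJ)/def2-SVP on the data set's geometries. On the barrier, going from the hydrogen member to the hydroxy member raises the barrier in electronic energy at B3LYP-D3/TZVP in the gas phase (above the reactant as the data set optimised it on its own) by 2.6 kcal/mol, from 83.9 kcal/mol to 86.5 kcal/mol.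

Next you set the two saddle points side by side, and you need one definition for that: the bond orders are of Wiberg's kind, in the IAO basis, at B3LYP-D3(BJ)/def2-SVP on the data set's geometries. The group stands on C5. The bonds to ask about are those at C5, namely C5-N7 and C5-N1. How long are they in the hydroxy member? In the optimised structure C5-N7 at the transition state of the hydroxy member, 2.26 Å, is longer than C5-N1, 2.06 Å, and at the transition state of the hydroxy member, C5-N7 is further along than C5-N1. For the hydrogen member the same two distances: C5-N1 at the transition state of the hydrogen member, 2.05 Å, is shorter than C5-N7, 2.28 Å.

Then comes C9-N1, the breaking bond that lies across the ring from C5. How does it stand beside the bonds at C5? In the hydroxy member C9-N1 at the transition state of the hydroxy member, 1.50 Å, is shorter than C5-N7, 2.26 Å, and C5-N7 is further along than C9-N1 at the transition state of the hydroxy member. Against the forming bond, at the transition state of the hydroxy member, C9-N1 is less advanced than C5-N1. Turn to the hydrogen member: C5-N7 at the transition state of the hydrogen member, 2.28 Å, is longer than C9-N1, 1.52 Å. There at the transition state of the hydrogen member, C9-N1 is less advanced than C5-N7, and C5-N1 is further along than C9-N1 at the transition state of the hydrogen member.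

What do you get when you hold these quantities of one member against the other? By the computed values, the two members are about the same in the C5-N1 distance, the C5-N7 distance, the C9-N1 distance, the share of its change in bond order that C5-N1 has made, the share of its change in bond order that C5-N7 has made and the share of its change in bond order that C9-N1 has made, all at the transition state. As to the position of the saddle point between the two sides, the transition state is early in both members.

One question is left: what does the product side look like in energy for each member? Here the reaction energy in electronic energy at B3LYP-D3/TZVP in the gas phase (between the molecules of the two sides, each as the data set optimised it on its own) for the hydrogen member, 17.2 kcal/mol, is lower than that for the hydroxy member, 23.8 kcal/mol.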